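`C/[C:2]([CH:5]=[C:7](O)O)=[CH:8]\N`

The ring of four reacting atoms at the saddle point, C2, C5, C7 and C8, is where the bonds change in `C/[C:2]([CH:5]=[C:7](O)O)=[CH:8]\N>>C[C:2]1=[CH:5][C:7](O)(O)[CH:8]1N`. A carbon-carbon bond forms, a carbon-carbon single bond becomes a double bond and two carbon-carbon double bonds become single bonds: this step and the other members of its class, steps that start from one molecule, taken from a public data set and computed anew, share this pattern of bonds. The class takes in which changing bonds share an atom and leaves out all else in a structure; in size the members go up to 10 non-hydrogen atoms. The reactant is an open-chain diene on the four-carbon backbone C7, C5, C2, C8. At one end, C7 carries two hydroxyl groups and is doubly bonded to C5, which bears one hydrogen. C5 is joined by a single bond to C2, which carries the methyl group and is doubly bonded to C8. At the other end, C8 bears one hydrogen and an amino group. In the step, C7-C8 forms as a new carbon-carbon bond between the two ends of the backbone. C7-C5 drops to a single bond, C2-C8 drops to a single bond, and C2-C5 rises to a double bond. The product is a cyclobutene, a four-membered carbon ring: C2 now bears the methyl group and the ring double bond, C5 holds its hydrogen on that double bond, C7 is a saturated ring carbon with both hydroxyl groups, and C8 is a saturated ring carbon with the amino group and its hydrogen. Measured from the minimum at the reactant end of the path, the two barriers share one level, B3LYP-D3(BJ)/def2-SVP in the gas phase, which also gave geometries and harmonic frequencies; in this class one molecule passes through the saddle point. At absolute zero the vibrations still hold energy, the zero-point energy; its change up to the saddle point corrects the electronic barrier. In electronic energy the barrier is 40.8 kcal/mol, with zero-point energy 39.4 kcal/mol: this step's correction comes to -1.4 kcal/mol. The class is counted over 344 steps: their median correction is -1.3 kcal/mol, and four in five of them fall between -1.8 kcal/mol and -0.8 kcal/mol; the step told here lies inside that range. For a further step of the class: its electronic barrier less 1.3 kcal/mol, margin 0.5 kcal/mol: enough in at least four of five counted steps. Checked on this step itself: 39.5 kcal/mol from the rule, 39.4 kcal/mol from the calculation, a distance of 0.1 kcal/mol, inside the margin.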